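Reacting atoms and what hangs on them, as drawn. One partner is dichlorocarbene, `[Cl:6][C:3][Cl:9]`: C3 carries Cl6 and Cl9 and nothing else, two bonds in all, and the drawing shows no formal charge on it. The other partner is `COC(OC)[C:5]#[C:1]C`, an alkyne with no hydrogen on either end of its triple bond: C1 bears a methyl group, and C5 bears a carbon with one hydrogen and two methoxy groups, a dimethyl acetal carbon. The whole step as drawn: `[Cl:6][C:3][Cl:9].COC(OC)[C:5]#[C:1]C>>COC(OC)[C:5]1=[C:1](C)[C@@:3]1([Cl:6])[Cl:9]`. The step drawn here, read from left to right, is an addition of a singlet carbene to an alkyne (a cyclopropene forms). The product, `COC(OC)[C:5]1=[C:1](C)[C@@:3]1([Cl:6])[Cl:9]`, is a cyclopropene whose saturated ring carbon holds both chlorines. C3-C1 and C3-C5 are the new bonds, two bonds forming at C3. No bond is gone in the drawing: C1-C5, a triple bond in the alkyne, stands as a double bond in the product. C1, C3 and C5 make up the three-membered ring, with that double bond inside it. C3 now has four single bonds, two to the chlorines and two to the former alkyne carbons, where the carbene had two. The comparison is of electronic energies in the gas phase; reaction energies are differences between the separate, relaxed molecules of the two sides; both levels are run on one set of geometries, from B3LYP-D3(BJ)/def2-SVP. This step's reaction energy is -75.4 kcal/mol at B3LYP-D3(BJ)/def2-SVP and -67.2 kcal/mol at B3LYP-D3(BJ)/def2-TZVP: the reaction energy shifts by +8.2 kcal/mol. Among the 239 steps counted for this class, the median shift is +8.1 kcal/mol, with eight of ten between +6.8 kcal/mol and +9.2 kcal/mol; this step, one of those counted, lies inside that span. For a further step in this class, the class's rule gives its reaction energy at B3LYP-D3(BJ)/def2-TZVP as the one at B3LYP-D3(BJ)/def2-SVP plus 8.1 kcal/mol, allowing 1.3 kcal/mol, as far as that span reaches from the median; such a margin covers the move from one level to the other and says nothing of the error left at the second. Worked on this step, -75.4 kcal/mol plus 8.1 kcal/mol makes -67.3 kcal/mol; the calculation at B3LYP-D3(BJ)/def2-TZVP has -67.2 kcal/mol, a gap of 0.1 kcal/mol, inside the margin.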